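`[CH2:9]=[S+:1][O-:4].C[C:7](C)=[CH:5]c1ncco1`

Two bonds have to be made: C9-C7 and O4-C5. C9-S1 drops to a single bond, and C7-C5 drops to a single bond in the same step. The full reaction for the oxazol-2-yl member is `[CH2:9]=[S+:1][O-:4].C[C:7](C)=[CH:5]c1ncco1>>C[C:7]1(C)[CH2:9][S:1][O:4][C@@H:5]1c1ncco1`. Reading the labels: C9 is the methylene end of `[CH2:9]=[S+:1][O-:4]`, with S1 next to it and O4 on the sulfur. C7 carries the two methyl groups, and C5 carries one hydrogen and the ring substituent. Walking round the product gives C7, C9, S1, O4, C5 and back to C7, a ring of five atoms.

The only thing that differs between the two reactions is the group on C5: oxazol-2-yl in `C[C:7](C)=[CH:5]c1ncco1`, 4-pyridyl in `C[C:7](C)=[CH:5]c1ccncc1`. That group stands directly on an atom that gains a bond, and C7, the atom next to it, gains the other new bond.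

Open questions for these notes. What does the swap do to the barrier? Does the bond at C5 respond, or the one at C7, or both? How far has each new bond come in each member, and where does each reaction end?

The convention for everything below: unless something else is named, an energy here is an electronic energy at ωB97M-V/def2-TZVP on geometries from B3LYP-D3(BJ)/def2-SVP in the gas phase, and a barrier is counted from the separated molecules. With that in place, the calculation has it that going from the oxazol-2-yl member to the 4-pyridyl member raises the barrier in electronic energy above the separated molecules at ωB97M-V/def2-TZVP//B3LYP-D3(BJ)/def2-SVP in the gas phase by 2.6 kcal/mol, from 20.6 kcal/mol to 23.2 kcal/mol.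

Now the two transition states, one bond at a time. The group sits on C5. The bond to ask about next is O4-C5. On the computed geometries, O4-C5 at the transition state of the oxazol-2-yl member, 2.47 Å, is longer than that bond at the transition state of the 4-pyridyl member, 2.37 Å. For how far a bond has come, one more convention: bond orders are Wiberg bond orders in the IAO basis, at B3LYP-D3(BJ)/def2-SVP. By that measure, the share of its change in bond order that O4-C5 has made at the transition state of the oxazol-2-yl member, 23%, and that at the transition state of the 4-pyridyl member, 25%, are about the same.

Then C9-C7, the new bond at the neighbouring carbon. Here C9-C7 at the transition state of the oxazol-2-yl member, 2.04 Å, is shorter than that bond at the transition state of the 4-pyridyl member, 2.13 Å, and the share of its change in bond order that C9-C7 has made at the transition state of the 4-pyridyl member, 43%, is smaller than that at the transition state of the oxazol-2-yl member, 49%.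

Within each member, which of the two new bonds has come further? At the transition state of the oxazol-2-yl member, C9-C7 is further along than O4-C5, and at the transition state of the 4-pyridyl member, O4-C5 is less advanced than C9-C7. And where on the path do the transition states stand? The transition state is early in both members.

Where does each reaction end? In the calculation, the reaction energy in electronic energy between the separate, relaxed molecules of the two sides at ωB97M-V/def2-TZVP//B3LYP-D3(BJ)/def2-SVP in the gas phase for the oxazol-2-yl member, -31.0 kcal/mol, is higher than that for the 4-pyridyl member, -35.6 kcal/mol. For a second view of the barriers, the barrier in electronic energy above the separated molecules at B3LYP-D3(BJ)/def2-SVP in the gas phase for the oxazol-2-yl member, 8.5 kcal/mol, is lower than that for the 4-pyridyl member, 11.2 kcal/mol.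

Does the C9-C7 distance at the transition state go along with the barrier here?

In this pair the lower barrier in electronic energy above the separated molecules at ωB97M-V/def2-TZVP//B3LYP-D3(BJ)/def2-SVP in the gas phase goes with the shorter C9-C7 distance at the transition state.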